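How far apart are the reacting atoms at the transition state of this step, and how high is its barrier?

Here is the step, with its reacting atoms labelled: `[C@@H]1(O)[C@H](NCC1)C(=O)Cn1c(c2ncccc2[n:2][cH:6]1)=O.C=C[CH2:1][Br:8]>>O[C@H]1CCN[C@@H]1C(Cn1c(=O)c2ncccc2[n+:2]([cH:6]1)[CH2:1]C=C)=O.[Br-:8]`

As drawn, the step is an SN2 attack on an alkyl halide by a pyridine-type ring nitrogen.

Read the structures before you think of any energy. Which bonds have to change? You can see two: N2-C1 forms and C1-Br8 breaks. What sits around these atoms? C1 is the methylene carbon of the allyl bromide, and it carries the bromine and the vinyl group. N2 is a ring nitrogen of the substrate, with no substituent in the reactant. It stands in a six-membered ring, bonded to C6 and to a carbon shared with the pyridine ring. C6 is a ring carbon with one hydrogen, and its other ring neighbour is the nitrogen that bears the side chain. In the product N2 carries a positive charge, and the bromine appears as bromide. Two neutral molecules give a cation and an anion.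

That leaves you with some open questions. How close are N2 and C1 in the transition state? How much of the bond to bromine remains there? Which way does charge go between the partners?

Begin with the geometry. In the allyl bromide you find C1-Br8 at 1.96 Å at the path's reactant end. The saddle point shows N2-C1 at 1.92 Å and C1-Br8 at 2.59 Å at the transition state, with an angle N2-C1-Br8 of 164° at the saddle point. In the product you find N2-C1 of length 1.48 Å at the product end of the path.

Distances are one thing, but what about bonding? Wiberg bond orders and charges were taken from GFN2-xTB. At the transition state you read an N2-C1 bond order of 0.37 at the transition state and a C1-Br8 bond order of 0.42. And the ring bond at N2? The same picture has a C6-N2 bond order of 1.58.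

Which partner gives up electrons? The substrate has given up charge at the saddle point, and the allyl bromide has taken up charge at the saddle point.

You have seen the structures, so now turn to the energy. Energies are gas-phase free energy (298 K and 1 atm, low modes after Grimme), counted from the separate molecules, where nothing else is named. The origin of both energies and geometries is OrbMol v2, which is a neural network potential. For the substrate and the allyl bromide, the calculation arrives at a barrier that comes to 42.1 kcal/mol. A single initial conformer lies behind the barrier. The potential stands in for ωB97M-V with def2-TZVPD.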